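`C/[CH:8]=[CH:2]/[CH:1]=[CH2:7].Brc1ccc(C[CH:4]=[O:6])cc1`

Student: when the group on C8 of the diene changes from one member to the next, what goes along with the barrier?

The bonds change in a ring of six reacting atoms at the transition state, and it helps to keep that ring in view from the start. Here is the methyl member, drawn whole: `C/[CH:8]=[CH:2]/[CH:1]=[CH2:7].Brc1ccc(C[CH:4]=[O:6])cc1>>C[C@@H:8]1[CH:2]=[CH:1][CH2:7][C@@H:4](Cc2ccc(Br)cc2)[O:6]1`. Walk round the ring with me. C7, C1, C2 and C8 belong to the diene, `[CH2:7]=[CH:1]/[CH:2]=[CH:8]/C`, and then O6 and C4 belong to the aldehyde, `[O:6]=[CH:4]Cc1ccc(Br)cc1`, with C4 joined back to C7 to close the circle.

Now read off what has to happen, one bond at a time. Two bonds form, one at each end of the diene. C7-C4 forms between the methylene end of the diene and the carbonyl carbon. C8-O6 forms between the other end of the diene and the carbonyl oxygen. C4-O6 drops to a single bond. Inside the diene, C7-C1 drops to a single bond, C2-C8 drops to a single bond, and C1-C2 rises to a double bond. The product, `C[C@@H:8]1[CH:2]=[CH:1][CH2:7][C@@H:4](Cc2ccc(Br)cc2)[O:6]1`, is a six-membered ring with one oxygen in it and one carbon-carbon double bond, and that double bond lies between C1 and C2.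

All six members share the second partner, the aldehyde with its bromine on the benzene ring and its methylene link to C4. What varies sits on the diene, directly on C8, which is itself one of the ring atoms. The group stands outside the ring, attached to the atom that takes up the oxygen.

It is useful to sort the members by the atom that is bonded to C8. In the hydrogen member, `[CH2:7]=[CH:1][CH:2]=[CH2:8]`, C8 is a plain methylene end. In the methyl member and in the trifluoromethyl member, `[CH2:7]=[CH:1]/[CH:2]=[CH:8]/C(F)(F)F`, a carbon is attached to C8. In the fluoro member, `[CH2:7]=[CH:1]/[CH:2]=[CH:8]/F`, and the bromo member, `[CH2:7]=[CH:1]/[CH:2]=[CH:8]/Br`, a halogen is attached to C8, and in their products that atom holds both the halogen and O6. In the nitro member, `[CH2:7]=[CH:1]/[CH:2]=[CH:8]/[N+](=O)[O-]`, a nitrogen with a formal positive charge and two oxygens of its own is attached to C8.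

That leaves several open questions, and we can take them in turn. How high is each barrier? Does the energy of the whole reaction go along with it? And what happens at the atom that carries the group?

Begin with the heights. For the energies, the level is ωB97M-V/def2-TZVP//B3LYP-D3(BJ)/def2-SVP in the gas phase, the energies are given in electronic energy and a barrier is counted from the separated molecules, unless something else is named. The lowest barriers in electronic energy above the separated molecules at ωB97M-V/def2-TZVP//B3LYP-D3(BJ)/def2-SVP in the gas phase in the series are about the same: 20.5 kcal/mol for the fluoro member and 20.8 kcal/mol for the methyl member. Of the bromo and hydrogen members, the barrier in electronic energy above the separated molecules at ωB97M-V/def2-TZVP//B3LYP-D3(BJ)/def2-SVP in the gas phase for the bromo member, 22.9 kcal/mol, is lower than that for the hydrogen member, 24.4 kcal/mol. The calculation next has a 25.2 kcal/mol barrier in electronic energy above the separated molecules at ωB97M-V/def2-TZVP//B3LYP-D3(BJ)/def2-SVP in the gas phase for the trifluoromethyl member. Beside that stands a 25.8 kcal/mol barrier in electronic energy above the separated molecules at ωB97M-V/def2-TZVP//B3LYP-D3(BJ)/def2-SVP in the gas phase for the nitro member. The six barriers cover a range of 5.3 kcal/mol between the lowest and the highest value of the barrier in electronic energy above the separated molecules at ωB97M-V/def2-TZVP//B3LYP-D3(BJ)/def2-SVP in the gas phase in the series.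

Take the reaction energies next, since a student often reaches for those. In rising order of the reaction energy in electronic energy between the separate, relaxed molecules of the two sides at ωB97M-V/def2-TZVP//B3LYP-D3(BJ)/def2-SVP in the gas phase: the fluoro member, -38.1 kcal/mol; the bromo member, -34.9 kcal/mol; the nitro member, -33.0 kcal/mol; the trifluoromethyl member, -29.6 kcal/mol, and the methyl member, -29.5 kcal/mol, and the hydrogen member, -28.8 kcal/mol, about the same. Does the reaction energy go along with the barrier here? Among the six members, in seven of the ten pairs that differ in both, the lower barrier in electronic energy above the separated molecules at ωB97M-V/def2-TZVP//B3LYP-D3(BJ)/def2-SVP in the gas phase goes with the lower reaction energy between the separate, relaxed molecules of the two sides, in the other three with the higher: the two do not go one way together; in two further pairs the barrier differs though the reaction energy does not.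

Now the new carbon-oxygen bond, C8-O6, at the transition state. The optimised structures have C8-O6 measuring 2.08 Å at the transition state of the methyl member, C8-O6 measuring 2.05 Å at the transition state of the fluoro member and C8-O6 measuring 2.00 Å at the transition state of the nitro member. The other three have C8-O6 measuring 2.07 Å at the transition state of the bromo member, C8-O6 measuring 2.05 Å at the transition state of the hydrogen member and C8-O6 measuring 2.02 Å at the transition state of the trifluoromethyl member. Does the C8-O6 distance at the transition state go along with the barrier? Among the six members, in every pair that differs in both, the lower barrier in electronic energy above the separated molecules at ωB97M-V/def2-TZVP//B3LYP-D3(BJ)/def2-SVP in the gas phase goes with the longer C8-O6 distance at the transition state; in six further pairs the barrier differs though that distance does not.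

Turning to C8 itself, the bond orders are of Wiberg's kind, in the IAO basis and the charges are IAO charges, at B3LYP-D3(BJ)/def2-SVP. The calculation shows C8 with a charge of 0.04 e at the transition state of the methyl member, C8 with a charge of 0.30 e at the transition state of the fluoro member and C8 with a charge of 0.05 e at the transition state of the nitro member. The remaining structures have C8 with a charge of -0.06 e at the transition state of the bromo member, C8 with a charge of -0.12 e at the transition state of the hydrogen member and C8 with a charge of -0.04 e at the transition state of the trifluoromethyl member. Does the charge on C8 at the transition state go along with the barrier? Among the six members, in eight of the ten pairs that differ in both, the lower barrier in electronic energy above the separated molecules at ωB97M-V/def2-TZVP//B3LYP-D3(BJ)/def2-SVP in the gas phase goes with the more positive charge on C8 at the transition state, in the other two with the more negative; in two further pairs the barrier differs though that charge does not.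

There remains the matter of how far the two forming bonds have come on the way to the product, and two members have something particular to show. Look at the fluoro member. The transition state of the fluoro member is early. In that structure, on average the two forming bonds stand at 38% of their change in bond order at the transition state of the fluoro member. At the transition state of the fluoro member, C7-C4 is further along than C8-O6. The same structure has a synchronicity of 0.79 at the transition state of the fluoro member.

Now look at the bromo member, the other halogen. The transition state of the bromo member is central, and on average the two forming bonds stand at 40% of their change in bond order at the transition state of the bromo member. At the transition state of the bromo member, C7-C4 is further along than C8-O6, with a synchronicity of 0.75 at the transition state of the bromo member.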